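`[CH3:5][OH:8].FC[CH:6]=[O:9]>>[CH2:5]=[O:8].FC[CH2:6][OH:9]`

`[CH3:5][OH:8].C1COC(C[CH:6]=[O:9])O1>>[CH2:5]=[O:8].C1COC(C[CH2:6][OH:9])O1`

Each of the two reactions drawn here, read from left to right, is an uncatalysed transfer of two hydrogens from an alcohol to a carbonyl group.

One group separates the two drawings: the fluoro member carries a fluorine atom where the 1,3-dioxolan-2-yl member carries a five-membered ring of three carbons and two oxygens, attached through the ring carbon that lies between the two oxygens. In both members this group stands on the methylene carbon of the aldehyde, and that methylene carbon is bonded to the carbonyl carbon C6. The changed group therefore sits on the atom next to a reacting atom, and the methylene carbon itself makes and breaks no drawn bond.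

The alcohol in both reactions is methanol, with H5 on its carbon C5 and H8 on its oxygen O8. The aldehyde has C6 as its carbonyl carbon and O9 as its carbonyl oxygen. H5 passes from carbon to carbon and H8 from oxygen to oxygen: H5-C5 and O8-H8 break, while H5-C6 and H8-O9 form. C5-O8 rises to a double bond, and C6-O9 drops to a single bond. Methanol leaves as formaldehyde. The aldehyde ends as a primary alcohol, with the changed group on its methylene carbon.

Each structure is the one optimised at B3LYP-D3(BJ)/def2-SVP, whatever the level of its energy; all barriers here are electronic energies in the gas phase; no lower barrier is named where the two lie within 1.0 kcal/mol; the two barriers have the same kind of zero: the separated molecules.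

At B3LYP/def2-SVP the barrier is 22.9 kcal/mol for the fluoro member and 24.0 kcal/mol for the 1,3-dioxolan-2-yl member; the gap is 1.1 kcal/mol, and the lower barrier is the fluoro member's.

At B3LYP-D3(BJ)/def2-SVP, the fluoro member has a barrier of 19.6 kcal/mol and the 1,3-dioxolan-2-yl member one of 19.8 kcal/mol; with 0.2 kcal/mol between the two, the barriers are too close to call.

Set against B3LYP/def2-SVP, B3LYP-D3(BJ)/def2-SVP moves the fluoro member's barrier by -3.3 kcal/mol and the 1,3-dioxolan-2-yl member's by -4.2 kcal/mol; the 1,3-dioxolan-2-yl member's barrier less the fluoro member's makes a gap of +1.1 kcal/mol before the change and of +0.2 kcal/mol after, a move of 0.9 kcal/mol.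

Over 250 counted pairs, made of 226 reactions of this class, a barrier's move has a median size of 5.2 kcal/mol, a gap's move one of 0.6 kcal/mol, and eight of ten gaps move by no more than 1.2 kcal/mol; where the gap is called at B3LYP/def2-SVP, in 144 pairs, the order holds at B3LYP-D3(BJ)/def2-SVP in 111, turns in none and is too close to call in 33; the count takes in this pair too.

Should a further pair of this class come up, the gap at B3LYP-D3(BJ)/def2-SVP is estimated as the gap at B3LYP/def2-SVP, plus or minus 1.2 kcal/mol in eight cases of ten; a single barrier is another matter: its median move, 5.2 kcal/mol, is at least twice the gap's, 0.6 kcal/mol; none of these numbers says how accurate either level is.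

For this pair the gap's move is 0.9 kcal/mol: within the 1.2 kcal/mol that covers eight cases of ten; the fluoro member has the lower barrier at B3LYP/def2-SVP; at B3LYP-D3(BJ)/def2-SVP the two are too close to call.

How often such an estimate holds was counted on some computed cases of the class; for further cases it may hold less often.

B3LYP-D3(BJ)/def2-SVP puts the barriers too low: on the same geometries ωB97M-V/def2-TZVP gives 29.0 kcal/mol for the fluoro member and 29.3 kcal/mol for the 1,3-dioxolan-2-yl member.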